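`Cl[C:1]([CH:5]=[CH2:3])=[CH2:6].O=C/[CH:4]=[CH:7]/c1ccco1>>O=C[C@H:4]1[CH2:6][C:1](Cl)=[CH:5][CH2:3][C@@H:7]1c1ccco1`

`Cl[C:1]([CH:5]=[CH2:3])=[CH2:6].CC/[CH:7]=[CH:4]/C=O>>CC[C@@H:7]1[CH2:3][CH:5]=[C:1](Cl)[CH2:6][C@H:4]1C=O`

The two reactions drawn here belong to one class: read from left to right, each is a Diels-Alder reaction.

The single change between the 2-furyl member and the ethyl member is the group on C7: a furan ring joined through its carbon next to the ring oxygen in the 2-furyl member, a two-carbon chain in the ethyl member. The rest of the drawing is shared. The diene in both is a four-carbon chain, C6, C1, C5, C3, with double bonds C1-C6 and C3-C5 and a chlorine on C1. The partner in both is an unsaturated aldehyde: C4 and C7 share a double bond, and the formyl group stands on C4. Two bonds form, C3-C7 and C6-C4. No bond breaks outright. C1-C6, C3-C5 and C7-C4 each drop to a single bond, and C5-C1 rises to a double bond. C7 gains a new bond, so the changed group stands directly on a reacting atom, next to C4. Each product is a six-membered carbon ring made of C1, C5, C3, C7, C4 and C6. The chlorine stays on C1, now part of the ring double bond, and the formyl group and the varied group stand on the neighbouring ring carbons C4 and C7.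

Every barrier below is an electronic energy in the gas phase; which barrier is the lower is said only for gaps over 1.0 kcal/mol; both levels use one set of geometries, optimised at B3LYP-D3(BJ)/def2-SVP; the zero of both barriers is the separated molecules.

At B3LYP-D3(BJ)/def2-SVP, the 2-furyl member has a barrier of 13.3 kcal/mol and the ethyl member one of 12.7 kcal/mol; at 0.6 kcal/mol apart the two are too close to call.

The 2-furyl member's barrier stands at 18.0 kcal/mol and the ethyl member's at 16.7 kcal/mol at B3LYP-D3(BJ)/def2-TZVP, a gap of 1.3 kcal/mol with the ethyl member as the lower.

The change from B3LYP-D3(BJ)/def2-SVP to B3LYP-D3(BJ)/def2-TZVP moves the 2-furyl member's barrier by +4.7 kcal/mol and the ethyl member's by +4.0 kcal/mol; taken as the ethyl member's barrier less the 2-furyl member's, the gap is -0.6 kcal/mol at B3LYP-D3(BJ)/def2-SVP and -1.3 kcal/mol at B3LYP-D3(BJ)/def2-TZVP, a move of 0.7 kcal/mol.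

Across 3,505 counted pairs of 3,749 reactions in this class, by size, the median move is 4.1 kcal/mol for a barrier and 0.3 kcal/mol for a gap, and eight gaps of ten move by 0.7 kcal/mol or less; where the gap is called at B3LYP-D3(BJ)/def2-SVP, in 2,051 pairs, the order holds at B3LYP-D3(BJ)/def2-TZVP in 1,809, turns in 2 and is too close to call in 240; this pair is one of those counted.

Should a further pair of this class come up, the gap at B3LYP-D3(BJ)/def2-TZVP is estimated as the gap at B3LYP-D3(BJ)/def2-SVP, plus or minus 0.7 kcal/mol in eight cases of ten; a single barrier is another matter: its median move, 4.1 kcal/mol, is at least twice the gap's, 0.3 kcal/mol; how true either level is lies outside these numbers.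

This pair's gap moves by 0.7 kcal/mol, within the allowance of 0.7 kcal/mol; at B3LYP-D3(BJ)/def2-SVP the two are too close to call; at B3LYP-D3(BJ)/def2-TZVP the ethyl member has the lower barrier.

How often such an estimate holds was counted on some computed cases of the class; for further cases it may hold less often.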